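`CCC[C:8]#[N+:6][CH-:1][C:4](OC)=[O:3]`

A propyl group sits on C8 and an ester group on C1, with C4 as the ester carbon and O3 as its carbonyl oxygen: `CCC[C:8]#[N+:6][CH-:1][C:4](OC)=[O:3]>>CCC[c:8]1[n:6][cH:1][c:4](OC)[o:3]1`. The step drawn here, read from left to right, is a ring closure of a C-acyl nitrile ylide to an oxazole. On the left, an open chain runs from the propyl group through C8, N6 and C1 to C4. C8 and N6 share a triple bond, N6 carries the formal plus charge, and C1 carries the formal minus charge and one hydrogen. C4 bears a methoxy group beside its double bond to O3. On the right stands a ring of five atoms with no formal charges. C8-O3 is the one new bond, it closes the ring through N6, C1 and C4, and no bond is gone. In the alternating-bond drawing of that ring, C8-N6 drops to a double bond, C1-C4 gains double-bond character, and C4-O3 drops to a single bond. The propyl group now stands on a ring carbon bonded to both N6 and O3, and the methoxy group on a ring carbon bonded to both C1 and O3. The two levels differ in how the energy is computed, not in the structures: the geometries are those of B3LYP-D3(BJ)/def2-SVP; by reaction energy is meant the difference between the reactant and the product, each at its lowest located minimum; electronic energies in the gas phase are used throughout. This step's reaction energy reads -19.1 kcal/mol at B3LYP-D3(BJ)/def2-SVP and -27.3 kcal/mol at ωB97M-V/def2-TZVP, a shift of -8.2 kcal/mol. Over 54 counted steps of this class, the shift has its median at -7.9 kcal/mol; -8.7 kcal/mol to -6.6 kcal/mol holds eight of ten; this step is among those counted and lies inside that span. As to a further step of the class, the reaction energy at ωB97M-V/def2-TZVP is estimated as the one at B3LYP-D3(BJ)/def2-SVP less 7.9 kcal/mol, give or take 1.3 kcal/mol, as far as that span reaches from the median; it is the shift's spread that the margin measures: how near either level comes to the true value is another matter. This step by the rule: -19.1 kcal/mol less 7.9 kcal/mol comes to -27.0 kcal/mol; the calculation at ωB97M-V/def2-TZVP has -27.3 kcal/mol, 0.3 kcal/mol away, inside the margin; if the 7.9 kcal/mol is left out, the gap comes to 8.2 kcal/mol.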